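`CC[N+:3](=[CH2:8])[O-:5].CC(C)[C:6]#[C:7]C`

Two bonds have to be made here, C8-C6 and O5-C7, and the reaction as drawn is `CC[N+:3](=[CH2:8])[O-:5].CC(C)[C:6]#[C:7]C>>CC[N:3]1[CH2:8][C:6](C(C)C)=[C:7](C)[O:5]1`. Nothing has to break outright. C8-N3 drops to a single bond. C6-C7 is a triple bond on the left of the arrow and a double bond on the right. N3 stays joined to O5, by a single bond on both sides of the drawing.

The nitrone `CC[N+:3](=[CH2:8])[O-:5]` brings three atoms to the job: the methylene end C8, which keeps its two hydrogens; the nitrogen N3, which carries the ethyl group and the formal positive charge; and the oxygen O5, which carries the formal negative charge. The alkyne `CC(C)[C:6]#[C:7]C` brings two: C6, which bears the isopropyl group, and C7, which bears the methyl group. These two carbons carry different groups, and the drawing pairs C8 with C6 and O5 with C7. The product `CC[N:3]1[CH2:8][C:6](C(C)C)=[C:7](C)[O:5]1` has a five-membered ring. Going round it, one meets N3, C8, C6, C7 and O5, with the isopropyl group on C6 and the methyl group on C7. Both formal charges are gone in the product.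

The step drawn here, read from left to right, is a 1,3-dipolar cycloaddition of a nitrone to an alkyne.

A synthetic chemist looking at this drawing wants a few plain things from the calculation: the distances between the reacting atoms, the place and height of the transition state, and the energy of the whole step. Here the level is B3LYP-D3(BJ)/def2-SVP in the gas phase, energies are told in electronic energy and a barrier is measured from the complex of the two partners, save where something else is named. The bond orders are of Wiberg's kind, in the IAO basis.

How far apart do C8 and C6 stand on the way up, and O5 and C7? At 24% of the stretch of the path in which the bonds change, the electronic energy at B3LYP-D3(BJ)/def2-SVP in the gas phase is 14.1 kcal/mol above the complex of the two partners, with C8-C6 at 2.41 Å (bond order 0.15), O5-C7 at 2.35 Å (0.13).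

Where does the transition state lie? The transition state comes at 41% of the stretch of the path in which the bonds change.

How high is it? The calculation finds a 16.7 kcal/mol barrier in electronic energy above the complex of the two partners at B3LYP-D3(BJ)/def2-SVP in the gas phase. Right beside it stands a 19.7 kcal/mol barrier in electronic energy above the complex of the two partners at ωB97M-V/def2-TZVP//B3LYP-D3(BJ)/def2-SVP in the gas phase.

How far have the two forming bonds come at that point? At the transition state the two forming bonds stand, on average, at 31% of their change in bond order; under 40% counts as early and over 60% as late, so it is early; the per cent of the stretch measures something else, the place on the way. The path has a single stage.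

Look again at C8-C6 and O5-C7: at 75% of the stretch of the path in which the bonds change, the electronic energy at B3LYP-D3(BJ)/def2-SVP in the gas phase is 2.9 kcal/mol below the complex of the two partners, with C8-C6 at 1.72 Å (bond order 0.83), O5-C7 at 1.82 Å (0.69). The path goes on beyond the point at 75% of that stretch: the energy there is still 36.6 kcal/mol above the minimum at the product end of the path. In the calculation the step has a reaction energy of -39.5 kcal/mol in electronic energy between the minima at the two ends of the path at B3LYP-D3(BJ)/def2-SVP in the gas phase.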